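Let us read the two structures before any number. The methyl member is `C/[CH:8]=[C:4](C)/[CH:9]=[CH:3]\N`, and it gives `C[CH:8]1[CH:3](N)[CH:9]=[C:4]1C`; the amino member is `C/[CH:8]=[C:4](N)/[CH:9]=[CH:3]\N`, and it gives `C[CH:8]1[CH:3](N)[CH:9]=[C:4]1N`. You see four reacting carbons in each, C8, C4, C9 and C3, in a chain. The two ends are C8 and C3. C8 bears a methyl group and C3 bears an amino group, in both members alike. What must happen to make the product? C3-C8 forms, and the four carbons make a ring of four atoms. C4-C8 drops to a single bond, C4-C9 rises to a double bond, and C9-C3 drops to a single bond.

Where does the one change sit? On C4, which bears a methyl group in one member and an amino group in the other. C4 is bonded to C8, so the varied group stands next to an atom of the new bond and not on one.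

What would one expect from the structures alone? The forecaster reasoned that the group on C4 could act only by donating electrons into the diene. It reasoned that an amino group on C4 would push density onto C8, while the amino group on C3 would leave C3 the poorer end. Such a matched polarisation of the two ends should ease their overlap at the transition state. The forecaster thought that the amino group on C4 would keep its conjugation in the product too. Against this, the forecaster argued that the doubly donated diene would gain some stabilisation of its own in the reactant, and that this would cancel part of the gain. The polarisation was expected to win.

Now we need energies, and a convention for them: unless something else is named, an energy here is an electronic energy at B3LYP-D3/TZVP in the gas phase, and a barrier is counted from the reactant as the data set optimised it on its own. The energies are the RGD1 data set's own, at B3LYP-D3/TZVP; the set assigned each saddle point to its reaction with a trained classifier and reports no path followed from any of them at a DFT level; bond orders and charges are ours, at B3LYP-D3(BJ)/def2-SVP on the data set's geometries. For the two members the calculation gives this difference: the barrier in electronic energy at B3LYP-D3/TZVP in the gas phase (above the reactant as the data set optimised it on its own) of the amino member lies 1.2 kcal/mol above that of the methyl member. On which member stands where: the blind forecast that the amino member would have the lower barrier does not hold: the barrier in electronic energy at B3LYP-D3/TZVP in the gas phase (above the reactant as the data set optimised it on its own) for the methyl member, 48.0 kcal/mol, is lower than that for the amino member, 49.2 kcal/mol. On the size of the gap: the blind forecast of 2.0 kcal/mol for the gap by which the amino member would lie below the other, both barriers taken in electronic energy at B3LYP-D3/TZVP in the gas phase (above the reactant as the data set optimised it on its own), came out 3.2 kcal/mol too large.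

Next, look at each transition state. The new bond comes up at once, and the calculation finds that C3-C8 at the transition state of the methyl member, 2.23 Å, and that bond at the transition state of the amino member, 2.25 Å, are about the same. On where the saddle point stands between the two sides, the transition state is central in both members. And the product side? In the calculation, the reaction energy in electronic energy at B3LYP-D3/TZVP in the gas phase (between the molecules of the two sides, each as the data set optimised it on its own) for the methyl member, 13.7 kcal/mol, is lower than that for the amino member, 16.1 kcal/mol.

Now turn to the charges on the two ends. You need to know what a charge means here: the charges are IAO charges and the bond orders are of Wiberg's kind, in the IAO basis, at B3LYP-D3(BJ)/def2-SVP on the data set's geometries. At the end that bears the amino group, the calculation gives 0.01 e on C3 at the transition state of the methyl member and 0.03 e on C3 at the transition state of the amino member. The varied group stands next to C8. There the calculation finds that the charge on C8 at the transition state of the amino member, -0.23 e, is more negative than that at the transition state of the methyl member, -0.18 e. Which charge on C8 goes with which barrier in this pair?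

In this pair the lower barrier in electronic energy at B3LYP-D3/TZVP in the gas phase goes with the less negative charge on C8 at the transition state.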